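What barrier does each level of theory give for the step `COC(=O)[CH:1]=[N+:7]=[N-:2].C[C:6]#[C:9]c1ncco1>>COC(=O)[C@@H:1]1[N:7]=[N:2][C:9](c2ncco2)=[C:6]1C`, and how far does each one lie from the level at which the geometry was found?

The ring of atoms in which the bonds change has five members at the saddle point: C1, N7, N2, C9 and C6. In the diazo compound, C1 carries the ester group and a hydrogen, and N7 stands between C1 and the terminal N2. N7 bears the positive formal charge and N2 the negative one. In the alkyne, C6 carries a methyl group and C9 carries the oxazole ring. Two bonds form: C1-C6 and N2-C9. C1-N7 drops to a single bond, and C6-C9, drawn triple on the left, is drawn double in the product. The step drawn here, read from left to right, is a 1,3-dipolar cycloaddition of a diazo compound to an alkyne.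

The saddle point and the minima on both sides were optimised at B3LYP-D3(BJ)/def2-SVP, and every other level is a single point on those geometries. At the saddle point the carbonyl group on C1 is s-trans, its oxygen on the side of its bond to C1 away from the double bond C1-N7. How high is the barrier at the geometry's own level, and what do the other levels give on the same structures?

Unless something else is named, barriers are counted from the complex of the two partners and given in electronic energy, in the gas phase, at B3LYP-D3(BJ)/def2-SVP. The geometry's own level gives a barrier of 26.4 kcal/mol in electronic energy above the complex of the two partners at B3LYP-D3(BJ)/def2-SVP in the gas phase. The first single point comes to a barrier of 28.5 kcal/mol in electronic energy above the complex of the two partners at M06-2X/6-311+G(d,p)//B3LYP-D3(BJ)/def2-SVP in the gas phase. The next one yields a barrier of 27.5 kcal/mol in electronic energy above the complex of the two partners at ωB97M-V/def2-TZVP//B3LYP-D3(BJ)/def2-SVP in the gas phase. The last one yields a barrier of 29.2 kcal/mol in electronic energy above the complex of the two partners at ωB97X-D/def2-TZVP//B3LYP-D3(BJ)/def2-SVP in the gas phase.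

What separates the two ends of the path? The geometry's own level gives a -35.8 kcal/mol reaction energy in electronic energy between the minima at the two ends of the path at B3LYP-D3(BJ)/def2-SVP in the gas phase. The single points, in the same order, begin with a -37.5 kcal/mol reaction energy in electronic energy between the minima at the two ends of the path at M06-2X/6-311+G(d,p)//B3LYP-D3(BJ)/def2-SVP in the gas phase. Next stands a -41.5 kcal/mol reaction energy in electronic energy between the minima at the two ends of the path at ωB97M-V/def2-TZVP//B3LYP-D3(BJ)/def2-SVP in the gas phase. The last one yields a -40.4 kcal/mol reaction energy in electronic energy between the minima at the two ends of the path at ωB97X-D/def2-TZVP//B3LYP-D3(BJ)/def2-SVP in the gas phase.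

How far does each barrier lie from that of the geometry's own level? Taking the levels in the same order, going from B3LYP-D3(BJ)/def2-SVP to M06-2X/6-311+G(d,p)//B3LYP-D3(BJ)/def2-SVP, in electronic energy in the gas phase, raises the barrier, counted from the complex of the two partners, by 2.1 kcal/mol. For the next level, going from B3LYP-D3(BJ)/def2-SVP to ωB97M-V/def2-TZVP//B3LYP-D3(BJ)/def2-SVP, in electronic energy in the gas phase, raises the barrier, counted from the complex of the two partners, by 1.1 kcal/mol. For the last level, going from B3LYP-D3(BJ)/def2-SVP to ωB97X-D/def2-TZVP//B3LYP-D3(BJ)/def2-SVP, in electronic energy in the gas phase, raises the barrier, counted from the complex of the two partners, by 2.8 kcal/mol.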